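`c1coc([C@H:9]2C[CH:1]=[CH:2][CH:5]=[CH:3]2)c1`

Let us start with the bonds. H9-C9 breaks, and H9-C1 forms. So one hydrogen leaves the carbon that carries the furyl group and arrives at the other end of the diene. We draw the reactant as `c1coc([C@H:9]2C[CH:1]=[CH:2][CH:5]=[CH:3]2)c1`. C9 is the ring carbon bonded to the furan, to H9, to C3 and to the methylene carbon of the ring. From C3 we walk along C5 and C2 to C1, and C1 is bonded to that same methylene carbon on its other side.

Now the double bonds. C3-C5 drops to a single bond, and C2-C1 drops to a single bond. C9-C3 rises to a double bond, and C5-C2 rises to a double bond. That leaves us with `c1coc([C:9]2=[CH:3][CH:5]=[CH:2][CH2:1]C2)c1`. In this product the diene begins at C9, the carbon attached to the furan ring, and C1 has become a second methylene carbon next to the one we had from the start.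

All of this happens within one step, through one saddle point, so we need one barrier. Before we write any value on the board, a word on bookkeeping: energies are given in electronic energy at B3LYP-D3(BJ)/def2-SVP in the gas phase, unless something else is named, and a barrier is counted from the reactant at its lowest located minimum.

How high does H9 have to be carried on its way from C9 to C1? For the climb we obtain a barrier of 38.3 kcal/mol in electronic energy above the reactant at its lowest located minimum at B3LYP-D3(BJ)/def2-SVP in the gas phase. And where does the product end up against the reactant? The calculation finds a -8.2 kcal/mol reaction energy in electronic energy between the separate, relaxed molecules of the two sides at B3LYP-D3(BJ)/def2-SVP in the gas phase.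

The next question is what other levels make of these same structures. We take them one by one. The first of them yields a barrier of 41.3 kcal/mol in electronic energy above the reactant at its lowest located minimum at M06-2X/def2-TZVP//B3LYP-D3(BJ)/def2-SVP in the gas phase. As for the difference, set against B3LYP-D3(BJ)/def2-SVP, M06-2X/def2-TZVP//B3LYP-D3(BJ)/def2-SVP raises the barrier, counted from the reactant at its lowest located minimum, by 3.0 kcal/mol, both in electronic energy in the gas phase. For the two sides of the equation we read a -6.3 kcal/mol reaction energy in electronic energy between the separate, relaxed molecules of the two sides at M06-2X/def2-TZVP//B3LYP-D3(BJ)/def2-SVP in the gas phase.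

Then the remaining level. Here we have a barrier of 42.0 kcal/mol in electronic energy above the reactant at its lowest located minimum at ωB97X-D/def2-TZVP//B3LYP-D3(BJ)/def2-SVP in the gas phase. Across the step it comes with a -6.0 kcal/mol reaction energy in electronic energy between the separate, relaxed molecules of the two sides at ωB97X-D/def2-TZVP//B3LYP-D3(BJ)/def2-SVP in the gas phase. Set against B3LYP-D3(BJ)/def2-SVP, ωB97X-D/def2-TZVP//B3LYP-D3(BJ)/def2-SVP raises the barrier, counted from the reactant at its lowest located minimum, by 3.7 kcal/mol, both in electronic energy in the gas phase.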